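`C[C:7]1=[CH:2][C@H:3](Br)[O:1]1`

The reactant is a four-membered ring of one oxygen and three carbons, with one double bond between two of the carbons. A methyl group sits on C7, which also carries the ring oxygen O1 and the double bond to C2. C2 bears a single hydrogen. C3, the saturated ring carbon, bears bromine and a hydrogen and is joined to both O1 and C2. The bromine and the methyl group stand on the two carbons bonded to O1.

The step as drawn runs `C[C:7]1=[CH:2][C@H:3](Br)[O:1]1>>C[C:7](/[CH:2]=[CH:3]\Br)=[O:1]`. As drawn, from left to right, this step is a four-electron ring opening of a 2H-oxete.

Reading the two sides against each other, the O1-C3 bond breaks. O1-C7 rises to a double bond, C2-C3 rises to a double bond, and C7-C2 drops to a single bond. The ring is gone in the product, an open chain in which C7 carries the methyl group and the carbonyl oxygen, and C3 keeps its bromine.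

Three questions stand open. How high is the saddle point between these two structures? From which point on the path is that height counted? And how far does the figure move when the same geometries are taken to other levels of theory?

A convention comes first: barriers are counted from the reactant at its lowest located minimum; unless something else is named they are given in electronic energy, in the gas phase, at ωB97M-V/def2-TZVP//B3LYP-D3(BJ)/def2-SVP. On that count, the ring opening has a 35.7 kcal/mol barrier in electronic energy above the reactant at its lowest located minimum at ωB97M-V/def2-TZVP//B3LYP-D3(BJ)/def2-SVP in the gas phase.

One molecule reacts here, so the count starts on that molecule. The path has its own end point on the reactant side, and from it the calculation finds a 35.7 kcal/mol barrier in electronic energy above the minimum at the reactant end of the path at ωB97M-V/def2-TZVP//B3LYP-D3(BJ)/def2-SVP in the gas phase.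

The level of theory is the next thing to vary. With the saddle point and the minima on both sides kept as optimised at B3LYP-D3(BJ)/def2-SVP, the barrier in electronic energy above the reactant at its lowest located minimum in the gas phase comes to 31.2 kcal/mol at B3LYP-D3(BJ)/def2-SVP, 32.0 kcal/mol at B3LYP/6-31G(d), 39.8 kcal/mol at M06-2X/6-31G(d), 35.0 kcal/mol at PBE0-D3(BJ)/def2-TZVP and 35.7 kcal/mol at ωB97M-V/def2-TZVP. Each of those figures can also be set against the level on which the geometries were optimised. Taken one at a time, in electronic energy in the gas phase, the change from B3LYP-D3(BJ)/def2-SVP to B3LYP/6-31G(d)//B3LYP-D3(BJ)/def2-SVP moves the barrier, counted from the reactant at its lowest located minimum, by 0.8 kcal/mol, which counts as about the same. Next in the series, in electronic energy in the gas phase, the change from B3LYP-D3(BJ)/def2-SVP to M06-2X/6-31G(d)//B3LYP-D3(BJ)/def2-SVP raises the barrier, counted from the reactant at its lowest located minimum, by 8.6 kcal/mol. The last comparison stands beside it: in electronic energy in the gas phase, the change from B3LYP-D3(BJ)/def2-SVP to PBE0-D3(BJ)/def2-TZVP//B3LYP-D3(BJ)/def2-SVP raises the barrier, counted from the reactant at its lowest located minimum, by 3.8 kcal/mol.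

The remaining question is where the step leads, and the product end of the path answers it in two figures. The step has a reaction energy of -24.2 kcal/mol in electronic energy between the minima at the two ends of the path at B3LYP-D3(BJ)/def2-SVP in the gas phase. The path has a reaction energy of -19.9 kcal/mol in electronic energy between the minima at the two ends of the path at ωB97M-V/def2-TZVP//B3LYP-D3(BJ)/def2-SVP in the gas phase.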